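How high is the barrier for this one step, and how far apart are the two reacting carbons at its transition state?

The step as drawn: `c1(c(c(Br)cc(C2C([C@@](c3cc(c(OC[CH:6]=[CH2:4])[c:5]c3)Br)(C(=O)C=2C(=O)OC)c2cc(c(O)c(c2)Br)Br)=O)c1)O)Br>>c1(c(Br)cc(cc1Br)C1C(=O)[C@@](C(C=1C(=O)OC)=O)(c1cc(c(O)c(Br)c1)Br)c1c[c:5]2[C@@H:6](COc2c(c1)Br)[CH2:4])O`

The step is a closure of a five-membered ring by an aryl radical at an allyl group.

Reading the left side: C5 is the radical carbon, a ring carbon bearing no hydrogen, and one of its neighbours bears the oxygen of the allyl group. Bromine sits on the next ring carbon beyond that oxygen-bearing carbon. The allyl chain runs from the oxygen through a methylene to C6, and C6 is double-bonded to the terminal C4. Para to the oxygen, the aryl ring is bonded to a carbon of a five-membered ring. That ring holds two ketone carbonyls and an ester group, with one dibromohydroxyphenyl group beside the aryl ring and another on the ring's double bond.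

Reading the right side: C6-C5 is the one new bond, nothing breaks as drawn, C4-C6 falls to a single bond, and C4 is left as a methylene radical on C6.

Now the geometry. How close are C6 and C5 in the transition structure, and what has happened to the double bond there? The calculation yields C4-C6 of length 1.32 Å at the path's reactant end. The saddle point shows C6-C5 at 2.33 Å at the saddle point, next to C4-C6 at 1.34 Å in the transition state. The optimised product has C6-C5 measuring 1.52 Å at the product end, beside C4-C6 at 1.48 Å at the path's end.

So how high is the climb, and where does the step land?

The source of both geometries and energies is a neural network potential named OrbMol v2.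

For the energies, numbers mean gas-phase free energy (298 K, 1 atm, Grimme's treatment of low modes), measured from the path's first minimum.

The climb comes out as a barrier of 3.1 kcal/mol. The barrier is that of a single initial conformer.

The ring closure comes with a reaction energy of -33.4 kcal/mol, between the minima at either end. The potential was built to copy ωB97M-V/def2-TZVPD.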